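The case under discussion is `[CH:4]#[N+:5][S-:1].O=C(Oc1ccccc1)[CH:9]=[CH2:6]>>O=C(Oc1ccccc1)[C@@H:9]1[S:1][N:5]=[CH:4][CH2:6]1`. The drawing gives at once the groups on and next to the atoms that react. On the left stand two molecules, `[CH:4]#[N+:5][S-:1]` and `[CH2:6]=[CH:9]C(=O)Oc1ccccc1`. The three-atom partner is a chain that runs C4, N5, S1. C4 carries one hydrogen and is joined to N5 by a triple bond. N5 bears the formal positive charge and has no substituent of its own. S1 bears the formal negative charge and stands at the end of the chain, with nothing further attached to it. The other partner is an alkene with two different ends. C6 is a methylene end, with two hydrogens. C9 has one hydrogen and the ester group, whose carbonyl carbon is bonded directly to C9 and whose single-bonded oxygen carries a phenyl ring. The ester group itself has no bond that changes in the drawing, and the phenyl ring has none either. Among the four atoms that take up new bonds, C9 alone carries a substituent other than hydrogen.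

As drawn, from left to right, this step is a 1,3-dipolar cycloaddition of a nitrile sulfide to an alkene.

Two bonds form. C4-C6 joins the carbon of the nitrile sulfide to the methylene end of the alkene, and S1-C9 joins the sulfur to the carbon that bears the ester group. No bond breaks. C4-N5 drops from a triple bond to a double bond, and C6-C9 drops to a single bond. The product as drawn is a five-membered ring, closed through S1, N5, C4, C6 and C9. In that ring C6 is a methylene group between C4 and C9, and C4 keeps its one hydrogen. C9 now stands between S1 and C6, keeps its hydrogen and the ester group, and is drawn as a stereocentre. The phenyl ester is carried through unchanged. The drawing names the two ends of the step and the bonds that differ between them; of the path between those ends it shows nothing. The product as drawn is neutral at every atom: the formal charges of N5 and S1 are gone.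

Energies are electronic, at B3LYP-D3(BJ)/def2-SVP in the gas phase, counted from the complex of the two partners; how far a bond has come means the share made of its change in Wiberg bond order between the path's two ends. 9.1 kcal/mol up to the saddle point, -37.0 kcal/mol from end to end of the path. The saddle point in numbers: C4-C6 2.24 Å (bond order 0.28) and S1-C9 2.88 Å (bond order 0.18). At the saddle point the two forming bonds have come 24% of their way on the mean; its class, 410 steps computed alike, has a median of 27%, with eight of ten from 22% to 32%: this step lies inside that span. Cut in two at their median reaction energy, -33.6 kcal/mol, these steps part so: the more downhill half has its saddle points at a median of 26%, the other half at 29%: in this class the bonds have come less far at the saddle points of the more downhill steps; this step is of the more downhill half. Its class beside two others computed alike, in the order of their median reaction energies; each gives that median and the median of how far the bonds have come at the saddle points: this step's own class, 410 steps: -33.6 kcal/mol, 27%; 53 steps of the kind a [2+2] cycloaddition of a ketene with an alkene to a cyclobutanone: -28.4 kcal/mol, 41%; 408 steps of the kind a cheletropic loss of sulfur dioxide from a 3-sulfolene to a diene: +1.1 kcal/mol, 54%. On a next step of this step's class allow for 5 points to either side of the class's median: eight of ten or more of its steps lie within that; less far the more downhill that next step is. For steps of this kind the more reliable ωB97M-V/def2-TZVP puts the reaction energy about 10 kcal/mol lower than B3LYP-D3(BJ)/def2-SVP does, which would make it about -47 kcal/mol for this step. At ωB97M-V/def2-TZVP the median reaction energy for this step's class would be about -44 kcal/mol in place of -33.6 kcal/mol. At ωB97M-V/def2-TZVP the median reaction energy for the cheletropic loss of sulfur dioxide from a 3-sulfolene to a diene would be about +14 kcal/mol in place of +1.1 kcal/mol.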